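What is actually on the page? The step is drawn as `[CH:6]1=[N:7][CH2:3][CH2:2]1>>[CH:6]([N:7]=[CH2:3])=[CH2:2]`. The molecule on the left is a four-membered ring with hydrogen as its sole substituent. C6 carries one hydrogen and a double bond to N7, while C2 and C3 are methylene groups, C2 joined to C6 and C3 joined to N7. Nothing but the ring atoms themselves can take part, then. Reading across the arrow, C2-C3 breaks, C2-C6 rises to a double bond, N7-C3 rises to a double bond and C6-N7 drops to a single bond.

The step drawn here, read from left to right, is a four-electron ring opening of a 1-azetine.

What might such a step cost, judged from the drawing alone? The forecaster reasoned that the rupture of the ring bond and the pi reorganization must run as one event through a twisted structure. It thought the nitrogen lone pair and the polar double bond should ease that structure relative to an all-carbon ring. A barrier somewhat below the all-carbon case was expected. The forecaster argued that leaving the small ring and gaining conjugation should outweigh the swap of a carbon-nitrogen double bond for a weaker single bond. A clearly exothermic step was expected.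

Before any number can be trusted, its terms must be known. What follows is electronic energy at ωB97M-V/def2-TZVP on geometries from B3LYP-D3(BJ)/def2-SVP in the gas phase wherever nothing else is named, with each barrier counted from the reactant at its lowest located minimum.

How high is the climb, then? The calculation arrives at a barrier in electronic energy above the reactant at its lowest located minimum at ωB97M-V/def2-TZVP//B3LYP-D3(BJ)/def2-SVP in the gas phase that comes to 36.4 kcal/mol. On the height of the climb, the blind forecast of 31.0 kcal/mol for the barrier in electronic energy above the reactant at its lowest located minimum at ωB97M-V/def2-TZVP//B3LYP-D3(BJ)/def2-SVP in the gas phase lies 5.4 kcal/mol under the calculated value.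

Does the choice of starting point matter here? A second count deserves a check. The path itself yields a barrier in electronic energy above the minimum at the reactant end of the path at ωB97M-V/def2-TZVP//B3LYP-D3(BJ)/def2-SVP in the gas phase that comes to 36.4 kcal/mol.

And how much rests on the method? Keeping the structures of the saddle point and of the minima on both sides as B3LYP-D3(BJ)/def2-SVP gave them, the barrier in electronic energy above the reactant at its lowest located minimum in the gas phase is 34.0 kcal/mol at B3LYP-D3(BJ)/def2-SVP, 36.3 kcal/mol at M06-2X/6-311+G(d,p), 35.9 kcal/mol at PBE0-D3(BJ)/def2-TZVP, 37.6 kcal/mol at ωB97X-D/def2-TZVP and 36.4 kcal/mol at ωB97M-V/def2-TZVP.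

How far does each method move from the one that supplied the geometries? Going from B3LYP-D3(BJ)/def2-SVP to M06-2X/6-311+G(d,p)//B3LYP-D3(BJ)/def2-SVP, in electronic energy in the gas phase, raises the barrier, counted from the reactant at its lowest located minimum, by 2.3 kcal/mol. Next, going from B3LYP-D3(BJ)/def2-SVP to PBE0-D3(BJ)/def2-TZVP//B3LYP-D3(BJ)/def2-SVP, in electronic energy in the gas phase, raises the barrier, counted from the reactant at its lowest located minimum, by 1.9 kcal/mol. Then, going from B3LYP-D3(BJ)/def2-SVP to ωB97X-D/def2-TZVP//B3LYP-D3(BJ)/def2-SVP, in electronic energy in the gas phase, raises the barrier, counted from the reactant at its lowest located minimum, by 3.6 kcal/mol.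

What does a surrounding continuum do to the climb? Going from the gas phase to a conductor-like polarizable continuum model of acetonitrile at B3LYP-D3(BJ)/def2-SVP, in electronic energy, moves the barrier, counted from the reactant at its lowest located minimum, by 0.4 kcal/mol, which counts as about the same, and going from the gas phase to the SMD (solvation model based on density) continuum model of acetonitrile at B3LYP-D3(BJ)/def2-SVP, in electronic energy, raises the barrier, counted from the reactant at its lowest located minimum, by 1.8 kcal/mol. Going from the gas phase to a conductor-like polarizable continuum model of toluene at B3LYP-D3(BJ)/def2-SVP, in electronic energy, moves the barrier, counted from the reactant at its lowest located minimum, by 0.2 kcal/mol, which counts as about the same, and going from the gas phase to the SMD (solvation model based on density) continuum model of toluene at B3LYP-D3(BJ)/def2-SVP, in electronic energy, raises the barrier, counted from the reactant at its lowest located minimum, by 1.5 kcal/mol.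

Where does the step lead? The calculation ends on a reaction energy of -2.5 kcal/mol in electronic energy between the minima at the two ends of the path at ωB97M-V/def2-TZVP//B3LYP-D3(BJ)/def2-SVP in the gas phase. Beside it stand a reaction energy of -3.7 kcal/mol in electronic energy between the separate, relaxed molecules of the two sides at ωB97M-V/def2-TZVP//B3LYP-D3(BJ)/def2-SVP in the gas phase and a reaction energy of -6.4 kcal/mol in electronic energy between the minima at the two ends of the path at B3LYP-D3(BJ)/def2-SVP in the gas phase. As for where the step ends, the blind forecast of -13.0 kcal/mol for the reaction energy in electronic energy between the separate, relaxed molecules of the two sides at ωB97M-V/def2-TZVP//B3LYP-D3(BJ)/def2-SVP in the gas phase lies 9.3 kcal/mol under the calculated value.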